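How high is the barrier on the way from this carbene to its product, and where on the path does the saddle point sit?

The step as drawn: `COC(OC)[CH2:7][C:9][N:3](C)C>>COC(OC)/[CH:7]=[CH:9]\[N:3](C)C`. As drawn, from left to right, this step is a 1,2-shift of hydrogen in a singlet carbene.

Reading the structures: C9 is the carbene carbon. It is bonded to C7 and N3 and carries no hydrogen, and N3 bears two methyl groups. C7 carries H7, a second hydrogen and the carbon with the two methoxy groups. On the product side, the former H7 sits on C9. So H7-C9 forms, H7-C7 breaks, and C7-C9 rises to a double bond. C9-N3 is drawn single on both sides, so I leave that one to the computed values.

A note on terms for later: by bond order is meant the Wiberg bond order in the IAO basis, by charge the IAO charge, at B3LYP-D3(BJ)/def2-SVP.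

Open questions for the saddle point: how long are the two bonds to H7, how far has each come, and what happens to the bonds around C9?

Lengths come first. The optimised saddle point has H7-C9 at 1.32 Å and H7-C7 at 1.33 Å at the transition state. For scale, the two end structures have an H7-C7 distance of 1.10 Å at the reactant end of the path and an H7-C9 distance of 1.10 Å at the product end of the path.

Now the bond orders. The saddle point carries a bond order of 0.44 for H7-C9 at the transition state and a bond order of 0.46 for H7-C7. H7-C9 has covered 47% of the way to its product bond order, and H7-C7 has covered 51% of the way to its product bond order. On average the two forming and breaking bonds stand at 49% of their change in bond order, with a synchronicity of 0.95 at the transition state. The saddle point is central, and along the path the bonds change in one stage.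

And the bonds around C9? Here the calculation has a bond order of 1.41 for C7-C9 at the transition state and a bond order of 1.37 for C9-N3.

What about the charge on the moving hydrogen? The computed values are H7 with a charge of 0.15 e at the reactant end of the path and H7 with a charge of 0.22 e at the transition state.

Now the energy, with the convention noted once: what follows is free energy (harmonic, 1 atm) at ωB97M-V/def2-TZVP on geometries from B3LYP-D3(BJ)/def2-SVP in the gas phase wherever nothing else is named, with each barrier counted from the reactant at its lowest located minimum. The climb from the carbene comes out as a 34.3 kcal/mol barrier in free energy (harmonic, 1 atm) above the reactant at its lowest located minimum at ωB97M-V/def2-TZVP//B3LYP-D3(BJ)/def2-SVP in the gas phase. The step ends with a reaction energy of -25.6 kcal/mol in free energy (harmonic, 1 atm) between the separate, relaxed molecules of the two sides at ωB97M-V/def2-TZVP//B3LYP-D3(BJ)/def2-SVP in the gas phase.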